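The structures come first: `C=[CH:2][C:8](=[O:9])[N:6](C)C>>[O+:9]#[C-:8].C=[CH:2][N:6](C)C`. The forecaster thought of a carbonyl carbon thrown out as carbon monoxide.

I read the drawing myself before I go on. C8 carries three neighbours on the left: O9 through a double bond, N6 and C2 through single bonds. C2 is a vinyl carbon with a methylene end. N6 bears two methyl groups. On the right, C8 and O9 stand alone as a diatomic. N6 now sits directly on C2, and the vinyl group stays whole. I commit to the bookkeeping: N6-C2 forms, C8-C2 breaks, N6-C8 breaks. That makes two bonds broken and one made, all among C2, C8 and N6.

Now the cost, as the forecaster saw it. The forecaster reasoned that the donation from N6 into the carbonyl group would be destroyed. It argued that a strong carbon-carbon sigma bond would be replaced only by a weaker carbon-nitrogen bond and the triple bond of the leaving fragment. The forecaster thought the vinyl group would help somewhat. It thought N6 would be a good terminus for the shift. The forecaster judged that none of this would remove the cost of breaking two sigma bonds to one carbon. It set its figure for the barrier from that cost.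

The look of the transition state was the next thing. The forecaster reasoned that so costly a step should have a late transition state. It pictured both breaking bonds stretched and the new N6-C2 bond largely assembled. The forecaster reasoned that C8-C2 would have to be nearly gone before C8 could depart. It expected N6-C8 to be somewhat shorter than C8-C2, since N6 should keep donating into the departing carbon until late in the path.

I have those guesses in front of me, and I turn to the calculation. I fix the conventions for energies: the level is ωB97M-V/def2-TZVP//B3LYP-D3(BJ)/def2-SVP in the gas phase and the energies are given in electronic energy, unless something else is named; a barrier is counted from the minimum at the reactant end of the path.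

I take the two ends of the path to begin with. The calculation gives a reaction energy of 15.0 kcal/mol in electronic energy between the minima at the two ends of the path at ωB97M-V/def2-TZVP//B3LYP-D3(BJ)/def2-SVP in the gas phase.

Now the climb. The computed saddle point stands at a barrier of 90.4 kcal/mol in electronic energy above the minimum at the reactant end of the path at ωB97M-V/def2-TZVP//B3LYP-D3(BJ)/def2-SVP in the gas phase. The blind forecast of 75.0 kcal/mol for the barrier in electronic energy above the minimum at the reactant end of the path at ωB97M-V/def2-TZVP//B3LYP-D3(BJ)/def2-SVP in the gas phase was 15.4 kcal/mol too low.

On to the geometry, one bond at a time. I begin with the carbon-carbon bond, and the starting structure has a C8-C2 distance of 1.50 Å at the reactant end of the path. The optimised saddle point has a C8-C2 distance of 1.59 Å at the transition state. The forecast of 2.05 Å for C8-C2 was 0.46 Å too long.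

The carbon-nitrogen bond that breaks is my next stop. The starting structure has an N6-C8 distance of 1.38 Å at the reactant end of the path. The saddle point has an N6-C8 distance of 1.65 Å at the transition state. The forecast of 1.85 Å for N6-C8 was 0.20 Å too long. The guess that N6-C8 would be shorter than C8-C2 at the transition state does not hold.

Then the new bond. The saddle point has an N6-C2 distance of 1.65 Å, and the finished enamine has an N6-C2 distance of 1.38 Å at the product end of the path.

I want the motion at the top too. The saddle point has a single imaginary frequency of 625i cm-1. N6-C8 makes up 42% of the stretching of the three forming and breaking bonds in the imaginary mode, and N6-C2 makes up 40% of the stretching of the three forming and breaking bonds in the imaginary mode. C8-C2 makes up 18% of the stretching of the three forming and breaking bonds in the imaginary mode.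

Distances and motion leave me short of a position on the path, so I need electrons. I fix what the terms mean: bond orders are Wiberg bond orders in the IAO basis and charges are IAO charges, at B3LYP-D3(BJ)/def2-SVP.

Charges go in pairs, one atom at a time. For the carbon that leaves, I set C8 with a charge of 0.40 e at the reactant end of the path beside C8 with a charge of 0.26 e at the transition state. For the vinyl carbon, I set C2 with a charge of -0.19 e at the reactant end of the path beside C2 with a charge of -0.04 e at the transition state.

Now the bond orders at the top. The three bonds in play carry a bond order of 0.66 for N6-C2, a bond order of 0.78 for C8-C2 and a bond order of 0.69 for N6-C8. The bond order of N6-C8 at the transition state, 0.69, is smaller than that of C8-C2, 0.78. The carbon-oxygen link shows a bond order of 1.91 for C8-O9 at the transition state.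

How far has each bond come? N6-C2 stands at 57% of its change in bond order. N6-C8 stands at 43% of its change in bond order, and C8-C2 stands at 22% of its change in bond order. At the transition state, N6-C2 is further along than C8-C2. Along the path the bonds change in one stage. On average the three forming and breaking bonds stand at 41% of their change in bond order at the transition state. The blind forecast that the transition state would be late does not hold: this is a central transition state.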